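Start with the ring of atoms in which the bonds change, and take it from the reaction as drawn: `CC(=O)O/[CH:4]=[CH:5]/[CH:3]=[CH2:1].C[N:9]=[O:7]>>CC(=O)O[C@H:4]1[CH:5]=[CH:3][CH2:1][N:9](C)[O:7]1`. As drawn, from left to right, this step is a hetero-Diels-Alder reaction of a diene with a heterodienophile. Which atoms make up that ring? Follow C1, C3, C5 and C4 along the diene, then O7 and N9 of its partner: a ring of six atoms. What are the molecules? On the left you have `[CH2:1]=[CH:3]/[CH:5]=[CH:4]/OC(C)=O`, a four-carbon chain with a methylene end at C1. At its other end, C4 carries an acetoxy group through an oxygen atom, and C5-C4 is drawn trans. You also have `C[N:9]=[O:7]`, nitrosomethane, in which N9 carries a methyl group and a double bond to O7. On the right stands one molecule, `CC(=O)O[C@H:4]1[CH:5]=[CH:3][CH2:1][N:9](C)[O:7]1`, a six-membered ring in which N9 and O7 are bonded to each other. Which bonds are new? C1-N9 forms between the methylene end and the nitrogen, and C4-O7 forms between the acetoxy-bearing carbon and the oxygen. What is gone on the product side? C1-C3 drops to a single bond, C5-C4 drops to a single bond, and N9-O7 drops to a single bond, while C3-C5 rises to a double bond. And at the reacting atoms? You find C4 drawn as a stereocentre with one configuration, and N9 as a nitrogen with three single bonds, one of them to its methyl group. The class is one in which two molecules become one; energies, geometries and harmonic frequencies alike come from B3LYP-D3(BJ)/def2-SVP, gas phase; each reaction energy is the difference between the separate, relaxed molecules of the two sides: what the product side has, less what the reactant side has; free energies are for ideal gases at 298.15 K, each species at 1 atm. In electronic energy the reaction energy is -38.4 kcal/mol, in free energy -19.3 kcal/mol: this step's correction comes to +19.1 kcal/mol. The entropy term alone comes to +15.3 kcal/mol: the product is one molecule where two moved and turned freely, and that motion is now vibration; the remaining +3.8 kcal/mol of the correction comes from zero-point energy and thermal enthalpy. Taking every class together, over 22,021 computed steps in which two molecules become one, none larger than 28 non-hydrogen atoms, the median correction is +18.1 kcal/mol, four in five from +16.1 kcal/mol to +19.7 kcal/mol; a step of an unknown class can go by this: add 18.1 kcal/mol to its electronic reaction energy, give or take 2.0 kcal/mol. That margin comes from the classes counted, most of them cycloadditions, and does not hold for every class: many steps that join two molecules add only about 15 kcal/mol. For the 648 steps counted in this class alone the correction has a median of +18.7 kcal/mol and spans +17.1 kcal/mol to +19.4 kcal/mol in four cases of five; the step told here stands inside that range. With the class known, add 18.7 kcal/mol to a further step's electronic reaction energy to get the one in free energy, with a margin of 1.6 kcal/mol, as far as that range reaches from the median; a margin here is on the correction alone, not on the reaction energy's own accuracy. For this step the count of molecules alone leads to -20.3 kcal/mol, the calculation to -19.3 kcal/mol: a gap of 1.0 kcal/mol, inside the count's margin of 2.0 kcal/mol. By the class's median, -38.4 kcal/mol plus 18.7 kcal/mol, the estimate for this step is -19.7 kcal/mol: a gap of 0.4 kcal/mol to the computed -19.3 kcal/mol, inside the class's margin of 1.6 kcal/mol; of the two the class's rule lands nearer.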